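The ethoxycarbonyl member is drawn as `CCOC(=O)[C@H:8]1[CH:1]=[N:2][CH2:9]1>>CCOC(=O)/[CH:8]=[CH:1]\[N:2]=[CH2:9]`, and the 1,3-dioxolan-2-yl member as `C1COC([C@H:8]2[CH:1]=[N:2][CH2:9]2)O1>>C1COC(/[CH:8]=[CH:1]\[N:2]=[CH2:9])O1`. The two reactions drawn here belong to one class: read from left to right, each is a four-electron ring opening of a 1-azetine.

A single group separates the two structures: the substituent on C8. The ethoxycarbonyl member carries an ester group there, bound through its carbonyl carbon; the 1,3-dioxolan-2-yl member carries a five-membered ring with two oxygens, bound through the carbon between them. In both reactants the core is a four-membered ring of C8, C1, N2 and C9, with a double bond between C1 and N2, a methylene at C9 and one hydrogen on C8. In both reactions C8-C9 breaks and the ring opens, and no bond forms between atoms that were unlinked. The varied group stands directly on C8, one end of that breaking bond. C8-C1 rises to a double bond, N2-C9 rises to a double bond, and C1-N2 drops to a single bond. Each product is an open chain running C9, N2, C1, C8, with a methylene end at C9 and the group still on C8.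

The barriers are told at B3LYP-D3(BJ)/def2-SVP, in the gas phase, all of them; one set of geometries, from B3LYP-D3(BJ)/def2-SVP, serves both kinds of energy, and the harmonic frequencies come from there too; both members' barriers are counted from the reactant at its lowest located minimum; which barrier is the lower is said only for gaps over 1.0 kcal/mol; 298.15 K and 1 atm, ideal gas, are the conditions of the free energies. For the ethoxycarbonyl member the barrier in electronic energy is 31.6 kcal/mol, for the 1,3-dioxolan-2-yl member it is 35.5 kcal/mol, a gap of 3.9 kcal/mol with the ethoxycarbonyl member as the lower. In free energy the barrier is 30.8 kcal/mol for the ethoxycarbonyl member and 34.1 kcal/mol for the 1,3-dioxolan-2-yl member, a gap of 3.3 kcal/mol with the ethoxycarbonyl member as the lower. With the change of the kind of energy the ethoxycarbonyl member's barrier moves by -0.8 kcal/mol and the 1,3-dioxolan-2-yl member's by -1.4 kcal/mol: the gap (the 1,3-dioxolan-2-yl member's barrier less the ethoxycarbonyl member's) goes from +3.9 kcal/mol to +3.3 kcal/mol and so moves by 0.6 kcal/mol. For the 399 pairs counted in this class, which 336 reactions make up, the same change of the kind of energy moves a barrier by 1.6 kcal/mol in the median and a pair's gap by 0.3 kcal/mol, sizes without sign; eight of ten gaps move by 0.7 kcal/mol or less; among the 266 pairs with a called gap in electronic energy the order is the same in free energy for 251, the other way round for none and too close to call for 15; this pair is one of those counted. If a further pair of this class is in question, take the gap in electronic energy as the estimate of the gap in free energy, usually to within 0.7 kcal/mol; a single barrier is another matter: its median move, 1.6 kcal/mol, is at least twice the gap's, 0.3 kcal/mol; what is counted is how the change of the kind of energy carries through a pair, not the error of the harmonic treatment. With 0.6 kcal/mol, the move of this pair's gap lies within the 0.7 kcal/mol that eight of ten keep; the order of the two holds, with the ethoxycarbonyl member the lower in electronic energy as in free energy.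

How often such an estimate holds was counted on some computed cases of the class; for further cases it may hold less often.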